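`[CoH:6]<-1(<-[C-:5]#[O+])(<-[CH2:2]=[CH:3]1CN(CC=C)C(=S)N/N=C(\CC)C)(<-[P:1](C)(c1ccccc1)C)<-[C-]#[O+]`

We begin with what both sides of the board share: cobalt keeps its phosphine and its carbonyls, and the chain on C3 keeps its thiosemicarbazone unit and its allyl group. Now we draw the step itself: `[CoH:6]<-1(<-[C-:5]#[O+])(<-[CH2:2]=[CH:3]1CN(CC=C)C(=S)N/N=C(\CC)C)(<-[P:1](C)(c1ccccc1)C)<-[C-]#[O+]>>[Co:6](<-[C-:5]#[O+])(<-[P:1](C)(c1ccccc1)C)(<-[C-]#[O+])[CH2:2][CH2:3]CN(C(=S)N/N=C(/C)CC)CC=C`. As drawn, the step is an insertion of an alkene into a cobalt-hydrogen bond that gives the linear alkyl. We start at the metal. At the start Co6 carries dimethylphenylphosphine and two carbon monoxide ligands. Beside these ligands we see H6 and the side-on alkene C2-C3, whose terminal carbon C2 carries no substituent. At the start the alkene is already lined up with the bond from Co6 to H6. On Co6, P1 starts opposite H6, and at the end it still stands opposite H6. We write the change along the top of the board: C3-H6 forms, and Co6-H6 and Co6-C3 pass into an agostic contact. C2 stays on cobalt on both sides. The coordinates and energies were produced by OrbMol v2, which is a neural network potential; OrbMol v2 aims to copy ωB97M-V/def2-TZVPD, and a small network trained at this level on similar steps corrected geometries and energies alike. The complex was treated as a singlet at all three points.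

The forecaster was given the drawing, the kind of step, the method and a note on the starting form, but no number. The forecaster read this as the classic step of an electron-rich carbonyl hydride, and it judged that little reorganisation was needed before H6 slid onto C3 while C2 stayed on cobalt. It reasoned that first-row carbonyl hydrides do this easily, as the hydride is soft and its bond to cobalt fairly weak. It weighed the phosphine opposite H6 as a stronger donor than carbon monoxide, one that pushed density toward the hydride and helped migration, yet also held the alkene a little more firmly. It judged that the carbonyls kept the metal electron-poor enough to accept the alkyl, and that an agostic contact from the new carbon-hydrogen bond probably stabilised the product. It also reasoned that the long side chain on C3 stayed remote from the reacting core, and that crowding at the metal was small. It therefore expected a low barrier and an early to middling saddle point, with Co6-H6 only slightly stretched and C3-H6 still long, as loss of the alkene hold was repaid while the alkyl formed.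

Barriers count from the starting minimum, in gas-phase electronic energy. Along the path we cross a saddle point 2.6 kcal/mol above the start. A single starting conformer underlies the barrier. The end lies at -0.2 kcal/mol against the start, which counts as level. Let us put the moving hydrogen on the board first. At the outset Co6-H6 is 1.47 Å, at the top 1.50 Å, at the finish 1.63 Å; at the top C3-H6 is 1.63 Å, at the finish 1.24 Å. What does cobalt do with C3 meanwhile? Co6-C3 is 2.20 Å at the outset, 2.13 Å at the top and 2.15 Å at the finish. At the end H6 and C3 are held by Co6 in an agostic contact, which the drawing does not show. We turn to the carbon that stays on the metal. Co6-C2 is 2.08 Å at the top and 1.98 Å at the finish, and at the top C3-C2 comes to 1.40 Å; it is 1.36 Å at the outset and 1.47 Å at the finish. At the top the angle C2-Co6-H6 comes to 88°. And the ligands we began with? At the top Co6-P1 reads 2.15 Å; it is 2.18 Å at the outset and 2.12 Å at the finish, and at the top Co6-C5 stands at 1.78 Å; it is 1.76 Å at the outset and 1.81 Å at the finish.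

Now we hold our numbers up against the forecast. The forecast of 9.0 kcal/mol for the barrier lay 6.4 kcal/mol too high. The guess for C3-H6 at the saddle, 1.70 Å, proved 0.07 Å too long, and for Co6-H6 in the transition structure the forecast came to 1.53 Å, 0.03 Å too long. Last, we write the fine print along the edge of the board. In one direction, forward or back, the barrier is near the method's error. Zero-point energy is left out of the electronic energies, and a hydrogen moves in this step. One arrangement of the ligands was computed, and no other reactive group of the molecule was tried. The drawing fixed which carbon ends on cobalt, and the calculation did not choose it.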